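Take the reaction as drawn, `CO[C:7]1=[C:6](Br)[C@@H:9]2CC[C@H:8]1[C:2]2=[O:1]>>CO[C:7]1=[CH:8]CC[CH:9]=[C:6]1Br.[C-:2]#[O+:1]`, and start with what sits on the reacting atoms: a bromine on C6, a methoxy group on C7, and the ketone oxygen O1 on C2. The step drawn here, read from left to right, is a cheletropic loss of carbon monoxide from a cyclic ketone to a diene.

What is the reactant, then? You have a bicyclic ketone with seven carbons in its ring skeleton. Its six-membered ring runs C7, C6, C9, two methylene groups, C8, and the carbonyl carbon C2 spans that ring as a one-atom bridge, joined to C8 and to C9. C8 and C9 are the two bridgehead carbons; each bears one hydrogen, and each is a stereocentre as drawn. C6 and C7 share the only carbon-carbon double bond, and each of them carries its own substituent, the bromine and the methoxy group on neighbouring alkene carbons. The two methylene groups form the other two-carbon link between C8 and C9, and they bear no label because no bond of theirs changes.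

Which bonds change? Two bonds break, C9-C2 and C8-C2, and the one-atom bridge is lost as carbon monoxide. C2-O1, a double bond in the ketone, is drawn as a triple bond in carbon monoxide, with a formal negative charge on C2 and a formal positive charge on O1. What does the six-membered ring now hold? C9-C6 rises to a double bond, C7-C8 rises to a double bond, and C6-C7 drops to a single bond, which gives a cyclohexadiene with bromine on C6, methoxy on C7, and one hydrogen each on C8 and C9.

Both barriers are electronic energies in the gas phase, counted from the reactant at its lowest located minimum, on geometries from B3LYP-D3(BJ)/def2-SVP. This step's barrier reads 35.0 kcal/mol at B3LYP/def2-SVP and 34.9 kcal/mol at B3LYP-D3(BJ)/def2-SVP, a move by -0.1 kcal/mol. In its class, 378 steps computed alike, the same change comes to -1.1 kcal/mol in the median and to between -1.8 kcal/mol and -0.6 kcal/mol in eight of ten: this step lies over the upper end of that span. What to allow for on a next step of this class computed alike: 0.7 kcal/mol around the barrier at B3LYP/def2-SVP with the class's median added, as in eight of ten or more of these steps. Tried on this step: 33.9 kcal/mol expected, 34.9 kcal/mol found at B3LYP-D3(BJ)/def2-SVP: off by 1.0 kcal/mol, outside the allowance.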